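What does the acyl group do in this enol ester, and what barrier does the calculation give for the step?

Take the groups around the reacting atoms, in the reaction as drawn: `COC(OC)/[C:9](=[CH:8]/[O:5][C:3](C)=O)[C:2](C)=[O:1]>>COC(OC)/[C:9]([CH:8]=[O:5])=[C:2](\C)[O:1][C:3](C)=O`. As drawn, from left to right, this step is a 1,5-shift of an acyl group between the two oxygens of an enol ester of a 1,3-dicarbonyl compound.

In the reactant, C9 stands at the centre of the reacting atoms. It carries a dimethoxymethyl group, a double bond to C8 and a single bond to C2. C8 bears one hydrogen, and its other neighbour is O5. O5 holds the acyl group through C3, and C3 bears a methyl group and a carbonyl oxygen of its own, which carries no label. C2 is the carbon of a ketone: it bears a methyl group and a double bond to O1. The two oxygens O1 and O5 therefore stand at the two ends of the three-carbon chain C2, C9, C8, and the acyl group starts out on O5.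

Now the bonds that change. The O5-C3 bond breaks and a new O1-C3 bond forms in the same step, which hands the acyl group from one oxygen to the other. Four bonds of the chain change their order: O1-C2 drops to a single bond, C2-C9 rises to a double bond, C9-C8 drops to a single bond, and C8-O5 rises to a double bond. What is new in the product `COC(OC)/[C:9]([CH:8]=[O:5])=[C:2](\C)[O:1][C:3](C)=O` is an aldehyde at C8 and an acylated oxygen on C2. The dimethoxymethyl group stays on C9, and the methyl groups on C2 and C3 stay where they are drawn.

On geometries from B3LYP-D3(BJ)/def2-SVP throughout: electronic energies in the gas phase, with barriers from the reactant at its lowest located minimum. 18.0 kcal/mol at M06-2X/def2-TZVP, 15.6 kcal/mol at ωB97M-V/def2-TZVP: this step's barrier moves by -2.4 kcal/mol between the two. In its class, 208 steps computed alike, the same change comes to -2.2 kcal/mol in the median and to between -2.6 kcal/mol and -1.7 kcal/mol in eight of ten: this step lies inside that span. A next step of this class computed alike: its barrier at M06-2X/def2-TZVP plus the class's median, give or take 0.5 kcal/mol, is what to expect at ωB97M-V/def2-TZVP: it held in eight of ten or more of these steps. For this step too the sum came within the allowance: 15.8 kcal/mol, 0.2 kcal/mol from its barrier at ωB97M-V/def2-TZVP; taken as it is, the barrier at M06-2X/def2-TZVP misses that at ωB97M-V/def2-TZVP by 2.4 kcal/mol; this step is one of the 208 steps counted.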